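Which bonds have to be made and broken in this step: `Cl[C:4]1=[CH:9][CH2:2][N:7]=[N:8][C@@H:5]1c1ccccc1>>Cl/[C:4]([CH:9]=[CH2:2])=[CH:5]\c1ccccc1.[N:7]#[N:8]`?

The step drawn here, read from left to right, is a retro-Diels-Alder loss of dinitrogen from a 3,6-dihydropyridazine to a diene. Two bonds break, C2-N7 and C5-N8, and each of them joins a ring carbon to a ring nitrogen. No two atoms that stand apart in the reactant end up bonded to each other, so what is made here is bond order. N7-N8 is a double bond in the reactant and rises to a triple bond. C2-C9 rises to a double bond. C4-C5 rises to a double bond as well. C4-C9 is a double bond in the reactant and drops to a single bond.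

Now the molecules. The reactant, `Cl[C:4]1=[CH:9][CH2:2][N:7]=[N:8][C@@H:5]1c1ccccc1`, is a six-membered ring of four carbons and two nitrogens, in the sequence C4, C9, C2, N7, N8, C5. C4 carries a chlorine atom, and C9 carries one hydrogen. C2 is a methylene carbon between C9 and N7. N7 and N8 bear no substituent. C5 is the stereocentre of the ring: it carries one hydrogen and a phenyl group, and it links N8 to C4.

Two products come out of this ring. One is dinitrogen, `[N:7]#[N:8]`, made of N7 and N8. The other is the open-chain diene `[CH2:2]=[CH:9]/[C:4](Cl)=[CH:5]/c1ccccc1`, with the carbon chain C2, C9, C4, C5. C2 is now a methylene end, and C2 and C5 bear no nitrogen. C5 is no longer a stereocentre, and it keeps its hydrogen and its phenyl group. As drawn, the chlorine on C4 and the phenyl group on C5 stand on the same side of C4-C5.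

Both barriers are electronic energies in the gas phase, counted from the reactant at its lowest located minimum, on geometries from B3LYP-D3(BJ)/def2-SVP. This step's barrier is 9.6 kcal/mol at M06-2X/def2-TZVP and 10.7 kcal/mol at ωB97M-V/def2-TZVP: it moves by +1.1 kcal/mol. That move has a median of +1.1 kcal/mol in its class (326 steps computed alike) and runs from +0.9 kcal/mol to +1.5 kcal/mol in eight of ten: this step lies inside that span. For a next step of this class computed alike: add the class's median to the barrier at M06-2X/def2-TZVP and allow for 0.4 kcal/mol: so near the sum came to the barrier at ωB97M-V/def2-TZVP in eight of ten or more of these steps. Tried on this step: 10.7 kcal/mol expected, 10.7 kcal/mol found at ωB97M-V/def2-TZVP: off by 0.0 kcal/mol, inside the allowance.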